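Which bonds have to be made and which broken, and between which named atoms? You read that off the drawing: `Fc1cc(F)cc([C:7]#[CH:8])c1.C[S:6][OH:5]>>C[S@:6]([C:7](c1cc(F)cc(F)c1)=[CH2:8])=[O:5]`. The step drawn here, read from left to right, is a syn addition of a sulfenic acid to an alkyne over five centres, giving the vinyl sulfoxide. Two bonds form, C8-H5 and C7-S6, and one breaks, O5-H5.

What do you have on the left? One molecule is a terminal alkyne. Its C7 carries a phenyl ring with a fluorine atom at each of the two meta positions, and its C8 is the end carbon, with one hydrogen of its own. C8-C7 is drawn as a triple bond. The other molecule is a sulfenic acid: S6 carries a methyl group and a single bond to O5, and O5 carries H5.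

And on the right? You have one molecule. H5 passes from O5 to C8, and C8 becomes a methylene end with two hydrogens. C8-C7 is drawn as a double bond. C7, the carbon with the ring, now also holds S6. S6 carries the methyl group, C7 and O5, and O5, with no hydrogen left, is drawn doubly bonded to S6. Is S6 a stereocentre? Yes, and the product is drawn with one definite configuration there.

All energies are electronic energies in the gas phase; reaction energies are differences between the separate, relaxed molecules of the two sides; both levels are run on one set of geometries, from B3LYP-D3(BJ)/def2-SVP. This step's reaction energy reads -28.6 kcal/mol at M06-2X/def2-TZVP and -31.7 kcal/mol at ωB97M-V/def2-TZVP: the reaction energy shifts by -3.1 kcal/mol. Over 289 counted steps of this class, shifts run from -3.4 kcal/mol to -2.6 kcal/mol in eight cases of ten, with a median of -2.9 kcal/mol; among those counted, this step lies inside that span. For a further step in this class, take 2.9 kcal/mol off its reaction energy at M06-2X/def2-TZVP to estimate the one at ωB97M-V/def2-TZVP, with a margin of 0.5 kcal/mol (how far that span reaches from its median); that margin is on the change of level alone. On this step: -28.6 kcal/mol less 2.9 kcal/mol gives -31.5 kcal/mol, against -31.7 kcal/mol at ωB97M-V/def2-TZVP; the difference, 0.2 kcal/mol, is inside the margin.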